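Which bond leads the way in this step? The step as drawn is `N#CC[S:5](=O)CC#N.O=[N+]([O-])c1ccc([C:8](=[O:1])[O:9][OH:4])cc1>>N#CC[S:5](=O)(CC#N)=[O:4].O=[N+]([O-])c1ccc([C:8]([OH:1])=[O:9])cc1`. The step drawn here, read from left to right, is an oxidation of a sulfoxide to a sulfone by a peracid. The barrier is computed for the neutral sulfoxide and the neutral peracid in the gas phase, so it gives no rate, and this step alone does not show how a sulfoxide compares with its sulfide. Partner A is `N#CC[S:5](=O)CC#N`, which bears S5, and partner B is `[O:1]=[C:8]([O:9][OH:4])c1ccc([N+](=O)[O-])cc1`, which bears O1, H4, O4, C8 and O9.

In partner A, S5 carries one oxygen and two methylene arms, each ending in a cyano group. In partner B, C8 stands on a ring with a nitro group opposite it; C8 carries O1 by a double bond and O9 by a single bond, O9 is joined to O4, and O4 holds H4. Across the arrow, S5-O4 forms and H4-O1 forms, while O4-H4 breaks and O4-O9 breaks. C8-O1 drops to a single bond and O9-C8 rises to a double bond. So O4 ends on S5 and H4 ends on O1. Do these changes come in one stage or in several?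

What does the top of the climb look like? The optimised saddle point has lengths of 2.03 Å for S5-O4 and 1.57 Å for H4-O1 and 1.02 Å for O4-H4 and 1.83 Å for O4-O9 at the transition state, with a single imaginary frequency of 409i cm-1. Bond orders are Wiberg bond orders in the IAO basis and charges are IAO charges, at B3LYP-D3(BJ)/def2-SVP. How far has each bond come by then? O4-O9 has covered 51% of the way to its product bond order at the transition state, and S5-O4 has covered 35% of the way to its product bond order. At the hydrogen, H4-O1 has covered 17% of the way to its product bond order, and O4-H4 has covered 13% of the way to its product bond order. Where does that place the saddle point on the path? The transition state is early, and the four forming and breaking bonds have made 29% of their change in bond order on average at the transition state.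

Are there separate stages? Along the path the bonds change in one stage. Within that stage, which bond moves out in front? Along the path S5-O4 lags behind O4-O9, and along the path O4-H4 lags behind O4-O9. For the two bonds to H4, along the path H4-O1 and O4-H4 change together.

Which partner gives electrons as O4 crosses over? The gap from the HOMO of partner A to the LUMO of partner B at B3LYP-D3(BJ)/def2-SVP, 4.3 eV, is smaller than the gap from the HOMO of partner B to the LUMO of partner A at B3LYP-D3(BJ)/def2-SVP, 6.7 eV, and partner A has given up 0.42 e of charge at the transition state. S5 carries a charge of 1.08 e on S5 at the reactant end of the path and a charge of 1.33 e on S5 at the transition state.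

How high is the climb, and where does the step end? The setting, unless another is named: free energy (low modes after Grimme, 1 M), ωB97X-D/def2-SVP//B3LYP-D3(BJ)/def2-SVP, the gas phase, with a barrier measured from the separated molecules. The calculation gives a barrier that comes to 32.7 kcal/mol in free energy (low modes after Grimme, 1 M) above the separated molecules at ωB97X-D/def2-SVP//B3LYP-D3(BJ)/def2-SVP in the gas phase. For the whole step, the balance is a reaction energy of -52.5 kcal/mol in free energy (low modes after Grimme, 1 M) between the separate, relaxed molecules of the two sides at ωB97X-D/def2-SVP//B3LYP-D3(BJ)/def2-SVP in the gas phase. The def2-SVP basis is too small for the bonds of oxidised sulfur. For steps of this kind the more reliable ωB97M-V/def2-TZVP puts the reaction energy about 14 kcal/mol lower than ωB97X-D/def2-SVP does, which would make it about -66 kcal/mol in free energy for this step.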